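`C[N+:5]([C-:9](F)[CH:4]=[CH2:8])=[CH2:7]>>C[N:5]1[C:9](F)=[CH:4][CH2:8][CH2:7]1`

`C[Si](C)(C)[C-:9]([CH:4]=[CH2:8])[N+:5](C)=[CH2:7]>>C[Si](C)(C)[C:9]1=[CH:4][CH2:8][CH2:7][N:5]1C`

Each of the two reactions drawn here, read from left to right, is a 1,5-electrocyclisation of a C-vinyl azomethine ylide.

Both reactions start from the same skeleton: a nitrogen atom N5 bearing a methyl group, with a methylene end C7 joined to it by a double bond and the carbon C9 joined to it by a single bond. N5 carries the formal positive charge and C9 the formal negative charge. C9 also bears a vinyl group, made up of C4 and its terminal methylene C8, with C4 bonded to C9. C7-C8 forms, and it is the one new bond in each reaction; no bond breaks. N5-C7 drops to a single bond, C4-C8 drops to a single bond, and C9-C4 rises to a double bond. The one group that is changed stands on C9: a fluorine atom in the fluoro member, a trimethylsilyl group bonded through silicon in the trimethylsilyl member. C9 is an end of C9-C4, and one atom separates it from each end of C7-C8. Each product is a neutral five-membered ring of one nitrogen atom and four carbon atoms, with a methyl group on the nitrogen and one carbon-carbon double bond, and the changed group stands on a carbon of that double bond, next to the nitrogen.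

Both members' barriers are counted from the reactant at its lowest located minimum; both media use one set of geometries, optimised in the gas phase; a gap is called only where it is larger than 1.0 kcal/mol; all barriers here are electronic energies from one level, B3LYP-D3(BJ)/def2-SVP.

In the gas phase the barrier is 10.3 kcal/mol for the fluoro member and 9.2 kcal/mol for the trimethylsilyl member, a gap of 1.1 kcal/mol with the trimethylsilyl member as the lower.

The fluoro member comes to a barrier of 11.1 kcal/mol in a conductor-like polarizable continuum model of toluene, the trimethylsilyl member to one of 9.6 kcal/mol; the trimethylsilyl member's is the lower by 1.5 kcal/mol.

From the gas phase to the conductor-like model of toluene the fluoro member's barrier moves by +0.8 kcal/mol and the trimethylsilyl member's by +0.4 kcal/mol; the trimethylsilyl member's barrier less the fluoro member's makes a gap of -1.1 kcal/mol before the change and of -1.5 kcal/mol after, a move of 0.4 kcal/mol.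

With 123 pairs of 79 reactions of this class counted, a gap moves by 0.1 kcal/mol in the median where a barrier moves by 0.1 kcal/mol (sizes alone), and by 0.5 kcal/mol or less in eight pairs of ten; the order that is called in the gas phase, in 61 pairs, stands in the conductor-like model of toluene in 52, is turned round in none and is too close to call in 9; the count takes in this pair too.

As for a further pair of this class, what the gap is in the gas phase serves as the estimate in the conductor-like model of toluene, and eight of ten stay within 0.5 kcal/mol of that; a barrier by itself moves by 0.1 kcal/mol in the median, no further than a gap (0.1 kcal/mol); these numbers leave aside how near the continuum model comes to the truth.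

With 0.4 kcal/mol, the move of this pair's gap lies within the allowance of 0.5 kcal/mol; and the order stands: the lower barrier is the trimethylsilyl member's in the gas phase and in the conductor-like model of toluene.

How often such an estimate holds was counted on some computed cases of the class; for further cases it may hold less often.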